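Two molecules stand on the reactant side of `[H]/[N:5]=[CH:4]\C=C.CC(O)[NH:2][OH:7]>>C=C[C@H:4]([NH2:5])[N@@H+:2]([C@@H](C)O)[O-:7]`. One is an imine whose carbon-nitrogen double bond carries a vinyl group on the carbon. The other is a hydroxylamine whose nitrogen also bears a hydroxyethyl group. As drawn, N2-C4 forms, H7-N5 forms and O7-H7 breaks, and the product is a single molecule with a positive nitrogen and a negative oxygen.

For the imine and the hydroxylamine, the reactant end of the path is one complex in which the two partners lie side by side.

Atom by atom, the IAO charge, at B3LYP-D3(BJ)/def2-SVP, in e at the reactant end of the path, then at the transition state, then at the product end: N2 -0.26, -0.08, 0.10; C4 0.06, 0.05, 0.08; N5 -0.39, -0.46, -0.53; H7 0.34, 0.27, 0.26; O7 -0.51, -0.54, -0.66.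

N2 is the nitrogen of the hydroxylamine, set between the oxygen O7 and the carbon that carries the methyl and hydroxyl groups; in the product it is drawn with the positive formal charge. In the calculation, the largest shift toward positive charge among the named atoms on the way to the transition state is N2's: 0.18 e.

By the transition state about half of the shift in charge on the named atoms has taken place.

Summed without regard to sign, the charge on the named atoms is smaller at the transition state than at either end of the path.

Bond by bond, the Wiberg order (IAO basis, at B3LYP-D3(BJ)/def2-SVP) at the reactant end of the path, the transition state, the product end: N2-C4 0.01, 0.32, 0.80; H7-N5 0.14, 0.59, 0.87; O7-H7 0.74, 0.31, 0.04; C4-N5 1.88, 1.41, 1.10.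

The synchronicity at the transition state is 0.86: it is counted only over the bonds that form or break (N2-C4, H7-N5 and O7-H7), not over those that only change their order, and 1 would mean that all of them have gone through the same share of their change in bond order.

O7-H7 is the hydroxyl bond of the hydroxylamine, and its hydrogen ends on the imine nitrogen N5 as part of an amino group. N2 sits next to this bond, joined directly to O7. At the saddle point, the transition state has a single imaginary frequency of 469i cm-1; of the stretching of the three forming and breaking bonds in that mode O7-H7 makes up the largest share, 71%.

For the joining of the imine carbon to the hydroxylamine nitrogen, with the hydrogen passing from oxygen to nitrogen in the same step, the computed result is a 12.0 kcal/mol barrier in electronic energy above the separated molecules at ωB97M-V/def2-TZVP//B3LYP-D3(BJ)/def2-SVP in the gas phase.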